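Question: how does `C=C=CC(=O)OC` rearrange to `C=C1C(=O)C1OC`, in what sequence do its bonds change, and how high is the barrier?

Start with the groups as drawn in `C=[C:1]=[CH:8][C:9](=O)[O:2]C>>C=[C:1]1[C:9](=O)[CH:8]1[O:2]C`. C1 is the middle carbon of the allene and carries a terminal methylene end on one side and C8 on the other. C8 bears one hydrogen and is joined to C9, the carbon of the ester group. C9 holds the carbonyl oxygen and the methoxy oxygen O2. In the product C1, C8 and C9 make up a ring of three carbons. The methylene end stays on C1, the carbonyl oxygen stays on C9, and the methoxy group now sits on C8. Two bonds are new, C9-C1 forms and C8-O2 forms, while C9-O2 breaks. The reacting atoms C1, C8, C9 and O2 form a ring of four atoms at the transition state.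

From the structures alone a forecaster expected a costly step. The forecaster reasoned that a small ring ketone with a double bond outside the ring would be a poor exchange for the conjugated ester and allene. It reasoned that the reaction should therefore run strongly against the energy, and that the saddle point should be late. On the sequence, the forecaster pictured the middle allene carbon attacking the ester carbon at the outset, so that the ring bond would be made ahead of the arrival of oxygen at C8. The methoxy oxygen was expected to swing across only afterwards, leaving one carbon and reaching the other in a single motion. The forecaster concluded that the path would run in two stages through one saddle point.

Now follow the path from the reactant end. Two conventions are needed. For the energies, barriers are counted from the minimum at the reactant end of the path; unless something else is named they are given in electronic energy, in the gas phase, at B3LYP-D3(BJ)/def2-SVP. For the bonds, the bond orders are of Wiberg's kind, in the IAO basis.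

Look at the three changing contacts near the start of the stretch: at 2% of the stretch of the path in which the bonds change the electronic energy at B3LYP-D3(BJ)/def2-SVP in the gas phase is 20.7 kcal/mol above the minimum at the reactant end of the path, with C9-C1 at 2.38 Å (bond order 0.02), C8-O2 at 2.24 Å (0.04), C9-O2 at 1.44 Å (0.92).

The next thing to watch is where the methoxy oxygen stands between its two carbons, and how close C1 has come to C9, at the top of the profile. There, at 58% of that stretch the energy is 88.4 kcal/mol, with C9-C1 at 2.22 Å (bond order 0.18), C8-O2 at 1.74 Å (0.47), C9-O2 at 2.24 Å (0.15). As for the sequence of the oxygen's two bonds, along the path C9-O2 changes before C8-O2. The ring bond can be set against the breaking bond as well: along the path C9-C1 lags behind C9-O2. So the guess that the methoxy oxygen would leave C9 only after the ring bond was made does not hold.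

Where is the saddle point on the path? The transition state lies at 58% of the stretch of the path in which the bonds change. The blind forecast that the transition state would be late does not hold: judged by how far the bond changes have come, the transition state is central.

On the course of the bond changes, the forecast that the path would run in two stages does not hold: along the path the bonds change in one stage. Regarding the two new bonds, the forecast that C9-C1 would change before C8-O2 along the path is one that the numbers lean against: they put C8-O2 ahead, though not by enough on every measure for a firm call.

Finally the height. The climb from the reactant minimum comes out as an 88.4 kcal/mol barrier in electronic energy above the minimum at the reactant end of the path at B3LYP-D3(BJ)/def2-SVP in the gas phase. A single-point energy on the same geometry yields a 90.2 kcal/mol barrier in electronic energy above the minimum at the reactant end of the path at ωB97M-V/def2-TZVP//B3LYP-D3(BJ)/def2-SVP in the gas phase. Against the path's own value, the blind forecast of 55.0 kcal/mol for the barrier in electronic energy above the minimum at the reactant end of the path at B3LYP-D3(BJ)/def2-SVP in the gas phase came out 33.4 kcal/mol too low.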